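Hydroxyl, methyl and amino groups sit on or next to the reacting atoms of `C[C:5](O)(/[N:6]=[CH:8]\N)[OH:2]>>C/[C:5](O)=[N:6]\[CH:8](N)[OH:2]`. This step is classed by the bonds that change in it: a carbon-oxygen bond forms, a carbon-oxygen bond breaks, a carbon-nitrogen single bond becomes a double bond and a carbon-nitrogen double bond becomes a single bond; the other members are steps that start from one molecule, taken from a public data set and computed anew, that share this pattern. The sorting looks at the changing bonds and at which of them share an atom, at nothing beyond in the molecule; the members hold up to 9 non-hydrogen atoms.

What is the reactant? It is one open-chain molecule, a geminal diol at C5, where one of the two hydroxyl groups holds O2. C5 also bears a methyl group and N6. N6 is joined by a double bond to C8, and C8 carries one hydrogen and an amino group. That end of the molecule is an amidine.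

Which single bonds change? C5-O2 breaks and C8-O2 forms. C5 and C8 are both bonded to N6, so O2 changes from one neighbour of N6 to the other.

What happens at N6? In the same step, C8-N6 drops to a single bond and C5-N6 rises to a double bond.

How many atoms take part in the ring of the step? At the saddle point the reacting atoms C5, N6, C8 and O2 form a ring of four atoms.

What is new in the product? The carbon-nitrogen double bond now stands at C5, which bears the methyl group and one hydroxyl group. C8 is a saturated carbon with one hydrogen, the amino group and the hydroxyl group of O2.

In this class one molecule passes through the saddle point; its barriers here are measured from the minimum at the reactant end of the path, at B3LYP-D3(BJ)/def2-SVP, on that level's own geometries and harmonic frequencies, the gas ideal at 1 atm, 298.15 K. The Gibbs free energy of activation is the electronic barrier plus the changes in zero-point energy and thermal enthalpy, plus the entropy term, which is minus the temperature times the change in entropy. This step's barrier: 57.1 kcal/mol in electronic energy, 55.5 kcal/mol in free energy; the correction is -1.6 kcal/mol. Four in five of 66 counted steps of the class show a correction from -2.9 kcal/mol to -0.5 kcal/mol, median -1.5 kcal/mol; this step's correction lies inside that range. On a further step of the class take 1.5 kcal/mol off the electronic barrier and keep a margin of 1.4 kcal/mol: that held in at least four of five counted steps. Here: 55.6 kcal/mol with the median correction, 55.5 kcal/mol by the calculation: 0.1 kcal/mol apart, inside the margin.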